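Question: for the ring closure `C/[C:6](N)=[C:5](\O)[CH:2]=[O:7]>>C[C@@:6]1(N)[O:7][CH:2]=[C:5]1O`, how high is the barrier, how long is the forming bond at the saddle point, and where along the path does that saddle point lie?

On seeing the structures, the forecaster thought of a four-electron electrocyclic closure of an open conjugated chain onto itself. The drawn structures show the chain: C6 is doubly bonded to C5, C5 is singly bonded to C2, and C2 carries the carbonyl oxygen O7. C6-O7 forms, and a ring of four atoms closes. C5-C6 drops to a single bond, C5-C2 rises to a double bond, and C2-O7 drops to a single bond. C6 bears the methyl and the amino group, and C5 bears the hydroxyl group.

The forecaster reasoned that the amino group would push electron density through the chain toward the carbonyl group, and that this would build positive character at C6 and negative character at O7. It reasoned that this polarity should help O7 to attach to C6, so the closure was expected to be easier than that of an unsubstituted chain. Against this, the forecaster held that the small unsaturated ring would be costly, and that the reactant would give up its conjugation as C6 pyramidalizes. The barrier was therefore expected to remain high. The forecaster assumed that the step would run uphill, and it reasoned that the end atoms should have to come close together before any bonding would pay. On that reasoning the saddle point was expected to look like the product, with C6 pyramidal and the new bond still longer than in the finished ring.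

Now the calculation, geometry and bonding to begin with. The transition state, in which the reacting atoms make up a ring of four, has a single imaginary frequency of 268i cm-1. The calculation gives C6-O7 at 2.24 Å at the transition state, and the finished ring has C6-O7 at 1.51 Å at the product end of the path. A convention is needed here: charges are IAO charges and bond orders are Wiberg bond orders in the IAO basis, at B3LYP-D3(BJ)/def2-SVP. The calculation gives C6-O7 with a bond order of 0.23 at the transition state, and C6-O7 stands at 21% of its change in bond order. The other ring bonds appear as C5-C6 with a bond order of 0.97, C5-C2 with a bond order of 1.50 and C2-O7 with a bond order of 1.39. As for the course of the path, along the path the bonds change in one stage. The polarity can be followed on the two end atoms. The calculation finds C6 with a charge of 0.17 e at the reactant end of the path and O7 with a charge of -0.46 e. At the saddle point it finds C6 with a charge of 0.31 e at the transition state and O7 with a charge of -0.56 e.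

For the energies, unless something else is named, an energy here is an electronic energy at ωB97M-V/def2-TZVP on geometries from B3LYP-D3(BJ)/def2-SVP in the gas phase, and a barrier is counted from the minimum at the reactant end of the path. The calculation gives a barrier of 45.7 kcal/mol in electronic energy above the minimum at the reactant end of the path at ωB97M-V/def2-TZVP//B3LYP-D3(BJ)/def2-SVP in the gas phase. For the whole step it gives a reaction energy of 30.3 kcal/mol in electronic energy between the minima at the two ends of the path at ωB97M-V/def2-TZVP//B3LYP-D3(BJ)/def2-SVP in the gas phase.

The verdicts go item by item. On the height: the blind forecast of 35.0 kcal/mol for the barrier in electronic energy above the minimum at the reactant end of the path at ωB97M-V/def2-TZVP//B3LYP-D3(BJ)/def2-SVP in the gas phase came out 10.7 kcal/mol too low. On the forming bond: the blind forecast of 1.95 Å for C6-O7 at the transition state came out 0.29 Å too short. On the place of the saddle point: the blind forecast that the transition state would be late does not hold: the saddle point is early.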